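The bonds to be made in `CC[N+:8](=[CH2:1])[O-:4].C[CH:2]=[CH2:3]>>CC[N:8]1[CH2:1][CH2:3][C@H:2](C)[O:4]1` are C1-C3 and O4-C2, each joining an atom of one partner to an atom of the other. Nothing is broken outright in the drawing: C1-N8 and C3-C2 each drop to a single bond. N8-O4 is drawn as a single bond on both sides. One partner, `[CH2:1]=[N+:8]([O-:4])CC`, has a methylene end at C1, an ethyl group on N8 and the formal charges, plus on N8 and minus on O4. The other partner, `[CH2:3]=[CH:2]C`, has a methyl group on C2 and a terminal methylene at C3. In `CC[N:8]1[CH2:1][CH2:3][C@H:2](C)[O:4]1` the formal charges are gone, and N8, C1, C3, C2 and O4 make up a ring of five atoms. In that ring C1 is bound to the terminal carbon C3, and O4 to C2, the carbon with the methyl group. At the transition state the reacting atoms form a ring of five atoms, and its shape is exo, with methyl as the reference group.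

The step drawn here, read from left to right, is a 1,3-dipolar cycloaddition of a nitrone to an alkene.

The drawing fixes the connections at both ends and gives neither a height nor a position on the path. What it leaves open is where the transition state lies, how high it stands and how far the bond changes have come there. The charges are IAO charges and the bond orders are of Wiberg's kind, in the IAO basis. Unless the sentence names something else, read every energy as electronic energy at B3LYP-D3(BJ)/def2-SVP in the gas phase and every barrier as measured from the complex of the two partners. Along the path the bonds change in one stage.

The pairs to watch are C1 with C3 and O4 with C2, the atoms of the two new bonds. 1% of the way along the stretch of the path in which the bonds change, the electronic energy at B3LYP-D3(BJ)/def2-SVP in the gas phase lies 3.4 kcal/mol above the complex of the two partners; C1-C3 measures 2.81 Å (bond order 0.05), O4-C2 measures 2.61 Å (0.05).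

Where on the path does the transition state lie? The transition state is reached at 48% of the stretch of the path in which the bonds change. How high is the barrier to it? In the calculation the climb comes out as a 12.3 kcal/mol barrier at B3LYP-D3(BJ)/def2-SVP in the gas phase, in electronic energy, above the complex of the two partners. Alongside it stands a 15.7 kcal/mol barrier at ωB97M-V/def2-TZVP//B3LYP-D3(BJ)/def2-SVP in the gas phase, in electronic energy, above the complex of the two partners. How far have the bond changes come at that saddle point? Judged by how far the bond changes have come at the transition state, 37% on average (under 40% early, over 60% late), the transition state is early; the per cent of the stretch says where it lies on the way, which is another measure.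

The same two pairs of atoms, C1 with C3 and O4 with C2, can now be read again. 49% of the way along the stretch of the path in which the bonds change, the electronic energy at B3LYP-D3(BJ)/def2-SVP in the gas phase lies 12.2 kcal/mol above the complex of the two partners; C1-C3 measures 2.15 Å (bond order 0.42), O4-C2 measures 2.17 Å (0.32). The path goes on beyond the point at 49% of that stretch: the energy there is still 38.4 kcal/mol above the minimum at the product end of the path. The step as a whole has a reaction energy of -26.2 kcal/mol at B3LYP-D3(BJ)/def2-SVP in the gas phase, in electronic energy, between the minima at the two ends of the path.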